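Notes to self, straight off the drawing of `C[C@@:2]1(c2ccncc2)[CH2:6][C:3](=O)[O:8]1>>C[C:2](c1ccncc1)=[O:8].O=[C:3]=[CH2:6]`: the reacting carbon C2 bears a methyl group and a pyridine ring, joined through the ring carbon para to the pyridine nitrogen, and the methylene carbon C6 stands next to it.

As drawn, from left to right, this step is a [2+2] cycloreversion of a beta-lactone to a ketene and a carbonyl compound.

The left side is a single molecule, `C[C@@]1(c2ccncc2)CC(=O)O1`, built on a ring of four atoms, three of them carbon and one oxygen. Labelled, it reads `C[C@@:2]1(c2ccncc2)[CH2:6][C:3](=O)[O:8]1`: C2 is bonded to C6, C6 to the carbonyl carbon C3, C3 to the ring oxygen O8, and O8 back to C2. C2 is also the one stereocentre drawn on this side, and C6 bears two hydrogens. C3 bears the carbonyl oxygen of the lactone.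

The right side is two separate molecules. One is the ketone `C[C:2](c1ccncc1)=[O:8]`, where C2 is the carbonyl carbon and O8 its oxygen. The other is the ketene `O=[C:3]=[CH2:6]`, where C3 is the central carbon and C6 the methylene end. Two ring bonds break: C6-C2 and O8-C3. C6-C3 rises to a double bond, and C2-O8 rises to a double bond. The stereocentre at C2 is gone on the product side, where C2 is a carbonyl carbon.

Geometries, harmonic frequencies and energies are all computed at B3LYP-D3(BJ)/def2-SVP in the gas phase; both reaction energies are taken between the separate, relaxed molecules of the two sides, the reactant side's energy being taken off the product side's; in this class one molecule becomes two; each species counts as an ideal gas at 1 atm, 298.15 K.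

For this step the calculation gives a reaction energy of 26.6 kcal/mol in electronic energy and of 9.5 kcal/mol in free energy: its correction is -17.1 kcal/mol.

By itself the entropy term is -13.5 kcal/mol: each of the two products has translation and rotation of its own, where the one reactant had a single share; beside the entropy term stands -3.6 kcal/mol of zero-point energy and thermal enthalpy.

Taking every class together, over 8,144 computed steps in which one molecule becomes two, none larger than 24 non-hydrogen atoms, the corrections centre on a median of -15.1 kcal/mol, with four in five between -17.1 kcal/mol and -13.3 kcal/mol; where no class is known, take 15.1 kcal/mol off the electronic reaction energy and keep a margin of 2.0 kcal/mol. The margin is too narrow for some kinds of splitting, though, which take off about 18 kcal/mol.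

In this class by itself 167 steps are counted: a median correction of -17.5 kcal/mol, with four in five from -18.4 kcal/mol to -16.9 kcal/mol; this step lies inside that range.

On a further step of the class the estimate of the reaction energy in free energy is its electronic reaction energy less 17.5 kcal/mol, give or take 0.9 kcal/mol, as far as that range reaches from the median; such a margin covers the correction alone and says nothing of how accurate either reaction energy is.

For this step the count of molecules alone leads to 11.5 kcal/mol, the calculation to 9.5 kcal/mol: a gap of 2.0 kcal/mol, inside the count's margin of 2.0 kcal/mol.

With the class's median instead, 26.6 kcal/mol less 17.5 kcal/mol makes 9.1 kcal/mol, 0.4 kcal/mol away from the computed 9.5 kcal/mol, inside the class's margin of 0.9 kcal/mol; on this step the class's rule is the closer of the two.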